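`C[N:4]1[C:2](=O)[CH2:1][C@H:9]1c1cccc(C(F)(F)F)c1`

Start with the reactant and its ring, class: it has four members. C2 carries the carbonyl oxygen, N4 carries a methyl group, C1 is a plain methylene, and C9 bears one hydrogen and an aryl ring with a trifluoromethyl group in the meta position.

Here is the step as drawn: `C[N:4]1[C:2](=O)[CH2:1][C@H:9]1c1cccc(C(F)(F)F)c1>>C[N:4]=[C:2]=O.FC(F)(F)c1cccc([CH:9]=[CH2:1])c1`.

What has to change? The C1-C2 bond and the C9-N4 bond break. C1-C9 rises to a double bond, and N4-C2 rises to a double bond.

The step drawn here, read from left to right, is a [2+2] cycloreversion of a beta-lactam to an alkene and an isocyanate.

What would you guess from the structures alone? The forecaster reasoned that this fragmentation should be symmetry-disfavoured and high in energy. The forecaster expected the two bonds to break unevenly. The forecaster thought that the aryl group on C9 should help once the carbon-nitrogen bond stretched. The forecaster assumed that the trifluoromethyl group would add slightly to the climb. And the balance between the two sides? The forecaster reasoned that opening the ring and trading two sigma bonds for two pi bonds should leave the products above the reactant.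

Now for the calculation, and before any energy you need the terms: energies are given in electronic energy at ωB97M-V/def2-TZVP//B3LYP-D3(BJ)/def2-SVP in the gas phase, unless something else is named, and a barrier is counted from the reactant at its lowest located minimum.

How high is the climb? The calculation arrives at a barrier in electronic energy above the reactant at its lowest located minimum at ωB97M-V/def2-TZVP//B3LYP-D3(BJ)/def2-SVP in the gas phase that comes to 54.1 kcal/mol.

The blind forecast of 50.0 kcal/mol for the barrier in electronic energy above the reactant at its lowest located minimum at ωB97M-V/def2-TZVP//B3LYP-D3(BJ)/def2-SVP in the gas phase lies 4.1 kcal/mol under the calculated value.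

Where does the count begin? You have one reactant molecule here, and the path starts in a minimum at its reactant end. That zero gives a barrier in electronic energy above the minimum at the reactant end of the path at ωB97M-V/def2-TZVP//B3LYP-D3(BJ)/def2-SVP in the gas phase that comes to 54.1 kcal/mol.

Now keep the geometries and change the level. The barrier in electronic energy above the reactant at its lowest located minimum in the gas phase, always with the saddle point and the minima on both sides as optimised at B3LYP-D3(BJ)/def2-SVP, comes to 49.4 kcal/mol at B3LYP-D3(BJ)/def2-SVP, 46.5 kcal/mol at B3LYP/6-31G(d), 55.2 kcal/mol at M06-2X/6-31G(d), 60.1 kcal/mol at ωB97X-D/def2-SVP and 54.1 kcal/mol at ωB97M-V/def2-TZVP.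

Take each one against the level of the geometries. To begin with, going from B3LYP-D3(BJ)/def2-SVP to B3LYP/6-31G(d)//B3LYP-D3(BJ)/def2-SVP, in electronic energy in the gas phase, lowers the barrier, counted from the reactant at its lowest located minimum, by 2.9 kcal/mol. Next, going from B3LYP-D3(BJ)/def2-SVP to M06-2X/6-31G(d)//B3LYP-D3(BJ)/def2-SVP, in electronic energy in the gas phase, raises the barrier, counted from the reactant at its lowest located minimum, by 5.8 kcal/mol. And for the third, going from B3LYP-D3(BJ)/def2-SVP to ωB97X-D/def2-SVP//B3LYP-D3(BJ)/def2-SVP, in electronic energy in the gas phase, raises the barrier, counted from the reactant at its lowest located minimum, by 10.6 kcal/mol.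

What does a surrounding medium do to the saddle point? Here are four cases, in two pairs. In the opening case, going from the gas phase to a conductor-like polarizable continuum model of acetonitrile at B3LYP-D3(BJ)/def2-SVP, in electronic energy, lowers the barrier, counted from the reactant at its lowest located minimum, by 1.6 kcal/mol. With the second model of that solvent, going from the gas phase to the SMD (solvation model based on density) continuum model of acetonitrile at B3LYP-D3(BJ)/def2-SVP, in electronic energy, lowers the barrier, counted from the reactant at its lowest located minimum, by 1.5 kcal/mol. Now switch the solvent: going from the gas phase to a conductor-like polarizable continuum model of toluene at B3LYP-D3(BJ)/def2-SVP, in electronic energy, moves the barrier, counted from the reactant at its lowest located minimum, by 0.9 kcal/mol, which counts as about the same. Its second model completes the set: going from the gas phase to the SMD (solvation model based on density) continuum model of toluene at B3LYP-D3(BJ)/def2-SVP, in electronic energy, moves the barrier, counted from the reactant at its lowest located minimum, by 0.1 kcal/mol, which counts as about the same.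

Where does the step lead?

The path ends at a reaction energy of 12.9 kcal/mol in electronic energy between the minima at the two ends of the path at ωB97M-V/def2-TZVP//B3LYP-D3(BJ)/def2-SVP in the gas phase.

The geometry's own level has a reaction energy of 9.5 kcal/mol in electronic energy between the minima at the two ends of the path at B3LYP-D3(BJ)/def2-SVP in the gas phase.

The two products stand at a reaction energy of 18.7 kcal/mol in electronic energy between the separate, relaxed molecules of the two sides at ωB97M-V/def2-TZVP//B3LYP-D3(BJ)/def2-SVP in the gas phase.

The blind forecast of 10.0 kcal/mol for the reaction energy in electronic energy between the separate, relaxed molecules of the two sides at ωB97M-V/def2-TZVP//B3LYP-D3(BJ)/def2-SVP in the gas phase lies 8.7 kcal/mol under the calculated value.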